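Which groups sit on the reacting atoms in `CC(C)CC(C)(C)[c:4]1[n:9][s:5][c:8](=O)[o:6]1>>CC(C)CC(C)(C)[C:4]#[N+:9][S-:5].O=[C:8]=[O:6]`?

The step drawn here, read from left to right, is a loss of carbon dioxide from a 1,3,4-oxathiazol-2-one to a nitrile sulfide.

C4 carries a tertiary alkyl group: the carbon attached to it holds two methyl groups and an isobutyl group, and it bears no hydrogen. C8 carries a carbonyl oxygen outside the ring, an atom with no label. N9, S5 and O6 have no substituent outside the ring.

How is the ring built? The reactant holds a five-membered ring. Going round it, C4 is joined to N9, N9 to S5, S5 to C8, C8 to O6, and O6 back to C4.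

Which bonds break? Two do, C4-O6 and S5-C8, and both are ring bonds. They share no atom, so the ring comes apart into two molecules, and neither product holds a ring.

What is new in the products? C8-O6 rises to a double bond, and C8 now bears two doubly bonded oxygens, its own carbonyl oxygen and O6, as the linear carbon dioxide `O=C=O`. The other product is `CC(C)CC(C)(C)[C:4]#[N+:9][S-:5]`. There, C4-N9 stands as a triple bond, and C4 bears that bond and the tertiary alkyl group. N9 stays joined to S5 and carries a formal positive charge. S5 ends the chain and carries a formal negative charge.

Geometries from B3LYP-D3(BJ)/def2-SVP; on them electronic energies in the gas phase, barriers from the reactant at its lowest located minimum.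

This step's barrier is 37.1 kcal/mol at M06-2X/def2-TZVP and 38.1 kcal/mol at ωB97M-V/def2-TZVP: it moves by +1.0 kcal/mol.

For that change the class's median is +1.1 kcal/mol over 170 steps computed alike; eight of ten lie between +0.7 kcal/mol and +1.2 kcal/mol; this step lies inside that span.

What to allow for on a next step of this class computed alike: 0.4 kcal/mol around the barrier at M06-2X/def2-TZVP with the class's median added, as in eight of ten or more of these steps.

For this step too the sum came within the allowance: 38.2 kcal/mol, 0.1 kcal/mol from its barrier at ωB97M-V/def2-TZVP; without the median added the miss is 1.0 kcal/mol; this step is one of the 170 steps counted.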